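Let us begin at the reactant end of the path, with both partners on the board and every bond as drawn on the left: `C[C:5]#[N+:3][S-:6].C[C:8](C)=[CH:7]c1ccco1>>C[C:5]1=[N:3][S:6][C@@H:7](c2ccco2)[C:8]1(C)C`. The first partner is `C[C:5]#[N+:3][S-:6]`. In it, C5 carries a methyl group and is joined to N3 by a triple bond. N3 bears the formal plus charge, and S6, bonded to N3, bears the formal minus charge. Beside it we draw `C[C:8](C)=[CH:7]c1ccco1`. Its double bond joins C7 and C8. C7 carries one hydrogen and a furan ring, attached at the ring carbon next to the oxygen, while C8 carries two methyl groups.

Now we turn to the right-hand side, `C[C:5]1=[N:3][S:6][C@@H:7](c2ccco2)[C:8]1(C)C`. The product as drawn holds a five-membered ring. Going round it by the labels, we meet C5, N3, S6, C7 and C8, and C8 is bonded to C5, so two bonds form: C5-C8 and S6-C7. C5-N3 is drawn triple on the left and double on the right, and C8-C7 drops to a single bond. The furan ring and the three methyl groups stay as they are drawn.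

As drawn, from left to right, this step is a 1,3-dipolar cycloaddition of a nitrile sulfide to an alkene.

Two conventions go on the board next. The first is this: what follows is electronic energy at B3LYP-D3(BJ)/def2-SVP in the gas phase wherever nothing else is named, with each barrier counted from the complex of the two partners. The second is for the bonds: the bond orders are of Wiberg's kind, in the IAO basis.

Where does the transition state lie? The transition state lies at 26% of the stretch of the path in which the bonds change; judged by how far the bond changes have come, the transition state is early. At that place we look at the two forming bonds, C5-C8 and S6-C7. 26% into the stretch of the path in which the bonds change, the electronic energy at B3LYP-D3(BJ)/def2-SVP in the gas phase stands at 17.9 kcal/mol above the complex of the two partners; C5-C8 is 2.19 Å long (bond order 0.31), S6-C7 is 2.87 Å long (0.21).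

The height of the climb goes into our notes as a barrier in electronic energy above the complex of the two partners at B3LYP-D3(BJ)/def2-SVP in the gas phase that comes to 17.9 kcal/mol. Right beside it we write a barrier in electronic energy above the complex of the two partners at ωB97M-V/def2-TZVP//B3LYP-D3(BJ)/def2-SVP in the gas phase that comes to 22.4 kcal/mol.

Do C5-C8 and S6-C7 change together or one after the other? Along the path S6-C7 lags behind C5-C8. How many stages does the path have? The path has a single stage. And where along the stretch does each new bond pass the midpoint of its change? C5-C8 reaches half of its change at 34% of the stretch of the path in which the bonds change, and S6-C7 reaches half of its change at 51% of that stretch.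

We mark one other point on the product side of the saddle, and we look once again at C5-C8 and S6-C7. 77% into the stretch of the path in which the bonds change, the electronic energy at B3LYP-D3(BJ)/def2-SVP in the gas phase stands at 7.1 kcal/mol below the complex of the two partners; C5-C8 is 1.57 Å long (bond order 0.92), S6-C7 is 2.39 Å long (0.67).

At 77% of that stretch the path is not yet at its end: the energy there lies 20.4 kcal/mol above the minimum at the product end of the path. For the path from end to end, the calculation gives a reaction energy of -27.5 kcal/mol in electronic energy between the minima at the two ends of the path at B3LYP-D3(BJ)/def2-SVP in the gas phase. On the same geometries the more reliable ωB97M-V/def2-TZVP gives this step a reaction energy of -38.8 kcal/mol.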